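The forecaster could see the two drawn structures, the list of bonds that change, and the level and medium of the calculation; it could see no geometry of the saddle point and no energy. The reactant `C[C:4]1(N)[N:2]2[CH:8](C)[C:3]21C` holds two three-membered rings that share one edge. N2 and C3 are bonded to each other, and each of them is bonded to both C4 and C8. C4 bears a methyl and an amino group, C8 a methyl group and a hydrogen, C3 a methyl group. In the product `C/[C:4](N)=[N:2]/[C:3](C)=[CH:8]\C` no ring is left. C4-C3 breaks and C8-N2 breaks, while C4-N2 rises to a double bond and C3-C8 rises to a double bond. The four reacting atoms make up a ring of four at the transition state.

From these structures the forecaster reasoned that both ring bonds would open in a single motion. It expected the product, an open chain of two double bonds joined by a single bond, to lie low in energy. The forecaster argued that rupture of both bonds would nonetheless be required at the saddle point, and it guessed a central transition state. On the substituents, the forecaster thought that the amino lone pair would stabilise positive character at C4 as C4-C3 lengthens, so that this bond should be the more stretched of the two. The bond from C8 to N2 was thought to be stiffer, and C8-N2 was expected to be stretched less. For the barrier, the forecaster reasoned that the amino group and the ring nitrogen should bring it below that of an all-carbon analogue, though it expected the cleavage of two single bonds to keep a price.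

The geometry comes before the energies. At the saddle point the calculation gives C4-C3 at 1.57 Å and C8-N2 at 2.16 Å at the transition state. For the electronic description, by bond order is meant the Wiberg bond order in the IAO basis, by charge the IAO charge, at B3LYP-D3(BJ)/def2-SVP on the data set's geometries. On the two breaking bonds, the bond order of C4-C3 at the transition state, 0.77, is larger than that of C8-N2, 0.45. Expressed as shares of the whole change, C4-C3 has made 19% of its change in bond order at the transition state, and C8-N2 has made 56% of its change in bond order. For the pair, the two breaking bonds have made 38% of their change in bond order on average. The two bonds that gain order appear as C3-C8 with a bond order of 1.34 and C4-N2 with a bond order of 1.13. The charges at the two atoms bearing on the amino argument are given as C4 with a charge of 0.25 e and N2 with a charge of -0.44 e.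

For the energies a convention is needed: energies are given in electronic energy at B3LYP-D3/TZVP in the gas phase, unless something else is named, and a barrier is counted from the reactant as the data set optimised it on its own. The saddle point and the energies, at B3LYP-D3/TZVP, come from the RGD1 data set, which assigned the saddle point to this reaction with a trained classifier and reports no path followed from it at a DFT level; ours, on the data set's geometries, are the bond orders and charges, at B3LYP-D3(BJ)/def2-SVP. The data set lists this step in the opposite direction: the side told here as the reactant is the one that it lists as the product, and the barrier told here is counted from the data set's own energies of the saddle point and of that side. For the ring opening the calculation gives a barrier in electronic energy at B3LYP-D3/TZVP in the gas phase (above the reactant as the data set optimised it on its own) that comes to 41.7 kcal/mol. Between the two sides it gives a reaction energy of -43.2 kcal/mol in electronic energy at B3LYP-D3/TZVP in the gas phase (between the molecules of the two sides, each as the data set optimised it on its own). The way back to the bicyclic reactant has an 85.0 kcal/mol reverse barrier in electronic energy at B3LYP-D3/TZVP in the gas phase (above the product as the data set optimised it on its own).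

The verdicts can now be set down item by item. On the carbon-carbon bond: the blind forecast of 2.15 Å for C4-C3 at the transition state came out 0.58 Å too long. On the carbon-nitrogen bond: the forecast of 1.85 Å for C8-N2 came out 0.31 Å too short. On the position of the saddle point: the blind forecast that the transition state would be central does not hold: the saddle point is early. On the height of the barrier: the blind forecast of 31.0 kcal/mol for the barrier in electronic energy at B3LYP-D3/TZVP in the gas phase (above the reactant as the data set optimised it on its own) came out 10.7 kcal/mol too low.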